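Question: which bonds are made and broken in the step `C[C:4](=O)[O:2]/[C:1](C)=[CH:9]\[C:6](C)=[N:5]\c1ccoc1>>C[C:4](=O)[N:5](c1ccoc1)/[C:6](C)=[CH:9]\[C:1](C)=[O:2]`, and what does each reacting atom bear on either side of it?

The new bond N5-C4 forms and O2-C4 breaks. As drawn, from left to right, this step is a 1,5-shift of an acyl group from oxygen to nitrogen.

The reactant is an open chain of O2, C1, C9, C6 and N5, with an acetyl group on the oxygen end. C4 is the carbonyl carbon of that acetyl group: it bears a methyl group and a doubly bonded oxygen, and its third neighbour is O2. O2 is the singly bonded ester oxygen that joins C4 to C1. C1 bears a methyl group and is doubly bonded to C9. C9 bears one hydrogen and is singly bonded to C6. C6 bears a methyl group of its own and is doubly bonded to N5. N5 is an imine nitrogen, and its remaining bond goes to a furan ring, at a ring carbon that has no bond to the ring oxygen.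

O2 and N5, the two ends of the chain, are the atoms that exchange C4. C4 keeps its methyl group and its doubly bonded oxygen throughout. The bonds of the chain change as well: C6-C9 rises to a double bond, C1-O2 rises to a double bond, N5-C6 drops to a single bond and C9-C1 drops to a single bond. The furan ring and the three methyl groups keep all their bonds, and no hydrogen changes its atom.

New in the product are an amide at N5, which now bears the acetyl group, the furan ring and C6, and a ketone at C1, with O2 as its carbonyl oxygen.

Both barriers count from the reactant at its lowest located minimum, at B3LYP-D3(BJ)/def2-SVP, with geometries and harmonic frequencies of that level, as an ideal gas at 298.15 K and 1 atm; in this class one molecule passes through the saddle point. A Gibbs free energy of activation adds to the electronic barrier the changes in zero-point energy, thermal enthalpy and, times minus the temperature, entropy. A correction of +0.9 kcal/mol leads from 7.2 kcal/mol in electronic energy to 8.1 kcal/mol in free energy. By itself the entropy term is +1.8 kcal/mol: on one molecule's way to the saddle point, translation and nearly all rotation stay as they were. 96 reactions counted for the class: a median correction of +2.0 kcal/mol, four in five between +1.2 kcal/mol and +2.5 kcal/mol; here it lies under that range. A margin of 0.8 kcal/mol around the electronic barrier plus 2.0 kcal/mol took in at least four in five of these reactions: keep it for a further reaction. Here: 9.2 kcal/mol by the sum, 8.1 kcal/mol by the calculation: 1.1 kcal/mol apart, outside the margin.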